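I look at the drawing as the forecaster did: `n1c(c2ncn([C@H]3[C@@H]([C@H](O)[C@H](O3)/C=C/[CH:1]=[CH:4]/C(=O)OCC)O)c2nc1)N.[cH:2]1[cH:5]o[cH:6][cH:9]1>>CCOC(=O)[C@@H:4]1[C@H:1]([C@H:5]2O[C@@H:6]1[CH:9]=[CH:2]2)/C=C/[C@H]1O[C@H]([C@H](O)[C@@H]1O)n1c2ncnc(N)c2nc1`. The forecaster was given the drawings, the changing bonds, the method and the questions, but no number. The forecaster thought first of the furan. It reasoned that the ring would lose its special stabilization in this step, so the barrier would have to carry that cost.

I pause on the drawing and read the bonds. The substrate has an ethyl ester on C4. C1 carries a further alkene, and a nucleoside sits behind it. In the furan, C5 and C6 stand beside the oxygen, and C2 and C9 lie between them. In the product C5 is bonded to C1, and C6 is bonded to C4. C4-C1 becomes a single bond. C2-C9 turns into a double bond. The drawing shows a Diels-Alder reaction.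

Back to the forecaster. The forecaster judged that the ester group would help the alkene only moderately. It reasoned that the conjugated vinyl unit would dilute that help. The forecaster expected the substituent on C1 to add a further cost. The forecaster concluded with one value for the barrier.

Then it turned to the shape. The forecaster reasoned that the ester would polarize the alkene and make C1 the electrophilic end. It expected C5 to attack there, with C1-C5 the more advanced bond. The forecaster argued that partial negative charge would then build at C4, so C4-C6 would be the longer bond. It reasoned that the substituent on C1 would limit the imbalance, so the gap should be clear but not extreme.

That is the whole forecast. Now I go to the calculation. Behind the energies and coordinates stands OrbMol v2, a neural network potential. The potential approximates ωB97M-V/def2-TZVPD. A small network taught on similar steps at the potential's target DFT level corrected geometries and energies alike. The scale is gas-phase electronic energy, from the separate molecules.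

I take the height of the step now. The calculation shows a 20.3 kcal/mol barrier. The blind forecast of 21.0 kcal/mol for the barrier ended up 0.7 kcal/mol too high. A single starting conformer stands behind the barrier.

For the whole step I note a reaction energy that comes to -9.4 kcal/mol between the separated, relaxed molecules of the two sides. In the product the new bonds stand as C1-C5 at 1.56 Å at the product end and C4-C6 at 1.56 Å in the path's last minimum.

Next I ask how far each bond has changed at the transition state. GFN2-xTB gave both the charges and the Wiberg bond orders. The two new bonds carry a bond order of 0.40 for C1-C5 at the saddle and a bond order of 0.37 for C4-C6. The alkene of the substrate shows a bond order of 1.37 for C4-C1. Around the furan ring I find a bond order of 1.29 for C5-C2, a bond order of 1.57 for C2-C9 and a bond order of 1.29 for C9-C6.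

Now the lengths, one bond at a time. The optimised structure shows a C1-C5 distance of 2.06 Å at the transition state. The forecast of 2.08 Å for C1-C5 came out 0.02 Å too long. The other new bond stands as C4-C6 at 2.11 Å in the transition structure. For this length, the forecast of 2.36 Å for C4-C6 turned out 0.25 Å too long. The carbonyl group on the alkene lies under the diene (endo), and the other approach is not told here.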